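The bonds to be made and broken are read from the labelled atoms of the reaction `C[C:9](/[CH:5]=[CH:7]/O)=[CH:3]\N>>C[C:9]1=[CH:5][CH:7](O)[CH:3]1N`. What changes in this step is this: a carbon-carbon bond forms, a carbon-carbon single bond becomes a double bond and two carbon-carbon double bonds become single bonds; the class of this step holds steps that start from one molecule, taken from a public data set and computed anew, that share one pattern of such changes with it. The sorting looks at the changing bonds and at which of them share an atom, at nothing beyond in the molecule; the members hold up to 10 non-hydrogen atoms. The reactant is a conjugated diene, an open chain of four carbons in the order C3, C9, C5, C7, and the step is an isomerisation: reactant and product hold the same atoms. The double bonds C9-C3 and C7-C5 flank the single bond C9-C5. Each end of the chain carries a heteroatom group: C3 bears an amino group and one hydrogen, and C7 bears a hydroxyl group and one hydrogen. Of the two inner carbons, C9 bears a methyl group and C5 bears one hydrogen. The bond C7-C3 forms between the chain ends. C9-C3 drops to a single bond, C7-C5 drops to a single bond, and C9-C5 rises to a double bond. At the saddle point the reacting atoms form a ring of four atoms. The product is a cyclobutene, whose new four-membered ring holds the one double bond C9-C5, between the methyl-bearing C9 and C5; its neighbouring ring atoms C3 and C7 are now saturated carbons, bearing the amino and the hydroxyl group. Both barriers count from the minimum at the reactant end of the path, at B3LYP-D3(BJ)/def2-SVP in the gas phase, with geometries and harmonic frequencies of that level; in this class one molecule passes through the saddle point. The zero-point energy is the vibrational energy left at absolute zero; the saddle point's share less the starting point's is added to the electronic barrier. For this step the calculation gives 31.5 kcal/mol in electronic energy and 30.9 kcal/mol with zero-point energy: its correction is -0.6 kcal/mol. -1.3 kcal/mol is the median correction over 344 of the class's steps, and -1.8 kcal/mol to -0.8 kcal/mol holds four in five of them; the step told here lies over that range. On a further step of the class take 1.3 kcal/mol off the electronic barrier and keep a margin of 0.5 kcal/mol: that held in at least four of five counted steps. Here: 31.5 kcal/mol less 1.3 kcal/mol leaves 30.2 kcal/mol, against 30.9 kcal/mol computed: 0.7 kcal/mol apart, outside the margin.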